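Notes to self on the addition of `[CH:3]#[N+:9][O-:8]` to `C[C:1](C)=[CH:4]c1ccccc1`, giving `CC1(C)ON=C[C@@H]1c1ccccc1`.

The forecaster thought at once of a three-atom unit adding across an alkene double bond to close a ring. Before retelling the rest, I fix the names, so I can find them again: partner A is `[CH:3]#[N+:9][O-:8]`, which bears C3, O8 and N9, and partner B is `C[C:1](C)=[CH:4]c1ccccc1`, which bears C1 and C4. As drawn, C3 is the carbon end of the three-atom chain, N9 sits in the middle with a formal positive charge, and O8 is the other end with a formal negative charge. On the alkene, C1 carries the two methyl groups and C4 carries the phenyl ring and one hydrogen. Two bonds form, C3-C4 and O8-C1, and the ring of the product has five members, with oxygen on the carbon that bears the two methyl groups.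

Now the reasoning toward the guesses. The forecaster reasoned that the carbon end of the three-atom chain should be the end that interacts more strongly with the alkene. It thought that the phenyl group on the benzylic carbon could take up whatever charge or spin would build there, so that the new carbon-carbon contact should be the tighter of the two at the saddle point; this argument is mistaken, since a leading C3-C4 bond would build charge or spin on C1, not on the benzylic C4. The forecaster argued that the two methyl groups would stand in the way of the incoming oxygen, so the carbon-oxygen contact was expected to be the longer one. On the barrier, the forecaster assumed a middling intrinsic value for the parent case. It reasoned that alkyl groups and the phenyl group should take something off, and that the threefold substitution of the alkene should put something back on. The forecaster judged that counting from the complex would add a further bit to the climb. The saddle point was expected to be early, with both partners expected to look still much like the reactants.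

Then the calculation, starting with geometry. The path runs in one stage, and at the saddle point the reacting atoms form a ring of five atoms. The optimised saddle point has a single imaginary frequency of 434i cm-1. For the carbon-carbon contact it shows C3-C4 at 2.20 Å at the transition state, against C3-C4 at 1.51 Å at the product end of the path. On this length: the blind forecast of 2.20 Å for C3-C4 at the transition state was exactly right, which counts as a hit. The carbon-oxygen contact comes next, with O8-C1 at 2.40 Å; the ring once made has O8-C1 at 1.46 Å at the product end of the path. The blind forecast of 2.55 Å for O8-C1 at the transition state was 0.15 Å too long, which counts as a hit.

How is the motion over the top shared between these two contacts? In the computed mode, C3-C4 makes up 73% of the stretching of the two forming bonds in the imaginary mode, and O8-C1 makes up 27% of the stretching of the two forming bonds in the imaginary mode.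

How far have the bonds come? A convention to note down beforehand: the bond orders are of Wiberg's kind, in the IAO basis and the charges are IAO charges, at B3LYP-D3(BJ)/def2-SVP. In these terms C3-C4 stands at 30% of its change in bond order at the transition state, and O8-C1 stands at 21% of its change in bond order. For the pair, on average the two forming bonds stand at 26% of their change in bond order. The bonds already present can be checked as well: the analysis gives a C4-C1 bond order of 1.54 and a C3-N9 bond order of 2.15. As to where the saddle point lies along the path, the blind forecast that the transition state would be early holds: the transition state is early.

A side note on electron flow, for my own orientation. The frontier orbitals are compared like this: the gap from the HOMO of partner A to the LUMO of partner B at B3LYP-D3(BJ)/def2-SVP, 6.8 eV, is larger than the gap from the HOMO of partner B to the LUMO of partner A at B3LYP-D3(BJ)/def2-SVP, 6.3 eV. At the saddle point itself, partner A has taken up 0.09 e of charge at the transition state.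

What remains is the energy. Convention for these notes: energies are given in electronic energy at ωB97M-V/def2-TZVP//B3LYP-D3(BJ)/def2-SVP in the gas phase, unless something else is named, and a barrier is counted from the complex of the two partners. Across the whole path the result is a reaction energy of -46.5 kcal/mol in electronic energy between the minima at the two ends of the path at ωB97M-V/def2-TZVP//B3LYP-D3(BJ)/def2-SVP in the gas phase. The climb to the saddle point comes out as a barrier of 19.0 kcal/mol in electronic energy above the complex of the two partners at ωB97M-V/def2-TZVP//B3LYP-D3(BJ)/def2-SVP in the gas phase. Set against that number, the blind forecast of 12.0 kcal/mol for the barrier in electronic energy above the complex of the two partners at ωB97M-V/def2-TZVP//B3LYP-D3(BJ)/def2-SVP in the gas phase was 7.0 kcal/mol too low.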